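Notes to self on the rearrangement `CCOC(=O)[C@@:1](C)([CH2:2][CH:7]=[CH2:8])[CH:9]=[CH2:3]>>CCOC(=O)/[C:1](C)=[CH:9]/[CH2:3][CH2:8][CH:7]=[CH2:2]`. Start with what sits on the reacting atoms. C1 bears four carbon substituents: a methyl group, the ethyl ester group, the methylene C2 of the allyl arm and the vinyl carbon C9. C3 and C8 are both terminal methylene ends of alkenes. C7 and C9 each carry one hydrogen. Going to the product, C8-C3 forms and C2-C1 breaks. C7-C2 rises to a double bond and so does C1-C9. C8-C7 drops to a single bond, and C9-C3 does too. In the product the C1-C9 alkene stands next to the ester carbonyl, with the methyl group still on C1. At the transition state the reacting atoms form a ring of six atoms, in the boat shape, with the ester carbonyl s-cis to the developing C1-C9 double bond.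

What would one expect with no computer at hand? The forecaster reasoned that the ester group would stabilise partial radical character growing on C1. It thought that opening up the quaternary centre would help too, so the chair path should be easier than for an unsubstituted diene. The forecaster assumed that a boat would cost several extra units over the chair through eclipsing and a bad contact between the two allyl fragments, and it reasoned that this penalty should be added to the chair estimate. For the reaction energy, the forecaster argued that the product should profit from conjugation with the carbonyl and from a more substituted alkene, so it expected a distinctly downhill step.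

Now the numbers. Convention for these notes: the level is ωB97M-V/def2-TZVP//B3LYP-D3(BJ)/def2-SVP in the gas phase and the energies are given in electronic energy, unless something else is named; a barrier is counted from the reactant at its lowest located minimum. For this boat saddle point the calculation finds a barrier in electronic energy above the reactant at its lowest located minimum at ωB97M-V/def2-TZVP//B3LYP-D3(BJ)/def2-SVP in the gas phase that comes to 43.3 kcal/mol. On the height of the climb, the blind forecast of 37.0 kcal/mol for the barrier in electronic energy above the reactant at its lowest located minimum at ωB97M-V/def2-TZVP//B3LYP-D3(BJ)/def2-SVP in the gas phase came out 6.3 kcal/mol too low. The two sides are separated by a -3.8 kcal/mol reaction energy in electronic energy between the separate, relaxed molecules of the two sides at ωB97M-V/def2-TZVP//B3LYP-D3(BJ)/def2-SVP in the gas phase. The blind forecast of -9.0 kcal/mol for the reaction energy in electronic energy between the separate, relaxed molecules of the two sides at ωB97M-V/def2-TZVP//B3LYP-D3(BJ)/def2-SVP in the gas phase came out 5.2 kcal/mol too low.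

Next, the starting point of the count. Taking the other zero, the same saddle point has a barrier in electronic energy above the minimum at the reactant end of the path at ωB97M-V/def2-TZVP//B3LYP-D3(BJ)/def2-SVP in the gas phase that comes to 42.7 kcal/mol.

Then the level of theory, same geometries throughout: with the saddle point and the minima on both sides kept as optimised at B3LYP-D3(BJ)/def2-SVP, the barrier in electronic energy above the reactant at its lowest located minimum in the gas phase comes to 33.6 kcal/mol at B3LYP-D3(BJ)/def2-SVP, 37.4 kcal/mol at PBE0-D3(BJ)/def2-SVP, 36.4 kcal/mol at PBE0-D3(BJ)/def2-TZVP and 43.3 kcal/mol at ωB97M-V/def2-TZVP. Against the geometry's own level, going from B3LYP-D3(BJ)/def2-SVP to PBE0-D3(BJ)/def2-SVP//B3LYP-D3(BJ)/def2-SVP, in electronic energy in the gas phase, raises the barrier, counted from the reactant at its lowest located minimum, by 3.8 kcal/mol. With the triple-zeta basis, going from B3LYP-D3(BJ)/def2-SVP to PBE0-D3(BJ)/def2-TZVP//B3LYP-D3(BJ)/def2-SVP, in electronic energy in the gas phase, raises the barrier, counted from the reactant at its lowest located minimum, by 2.8 kcal/mol.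

Solvent comes at the end. For acetonitrile, going from the gas phase to the SMD (solvation model based on density) continuum model of acetonitrile at B3LYP-D3(BJ)/def2-SVP, in electronic energy, moves the barrier, counted from the reactant at its lowest located minimum, by 0.8 kcal/mol, which counts as about the same. For toluene, going from the gas phase to the SMD (solvation model based on density) continuum model of toluene at B3LYP-D3(BJ)/def2-SVP, in electronic energy, moves the barrier, counted from the reactant at its lowest located minimum, by 0.5 kcal/mol, which counts as about the same.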